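`C[C:6]1(C)[O:8][CH:7]=[C:9]1C1CCC1`

Task: follow the step below from the reactant end of its path to the product end, and give its barrier and the place of its transition state.

The reactant is a four-membered ring of one oxygen and three carbons, with a cyclobutyl group, a second four-membered ring, attached to it. C6 is the ring carbon that bears two methyl groups, and it is singly bonded to O8 and to C9. C7 bears one hydrogen and is singly bonded to O8. C9 bears the cyclobutyl group and is joined to C7 by the ring's double bond. O8 links C6 to C7, and C9 links the same two carbons a second way.

The reaction as drawn is `C[C:6]1(C)[O:8][CH:7]=[C:9]1C1CCC1>>C[C:6](C)=[C:9](C1CCC1)[CH:7]=[O:8]`. The step drawn here, read from left to right, is a four-electron ring opening of a 2H-oxete.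

Comparing the two sides of the drawing, O8-C6 breaks, and the ring is gone in the product. O8-C7 rises to a double bond, C9-C6 rises to a double bond, and C7-C9 drops to a single bond. In the product, C6 still carries its two methyl groups, C9 still carries the cyclobutyl group, and C7 still carries its hydrogen, with O8 now a carbonyl oxygen on C7.

Energies and bond orders need their terms stated. The level is B3LYP-D3(BJ)/def2-SVP in the gas phase and the energies are given in electronic energy, unless something else is named; a barrier is counted from the minimum at the reactant end of the path. By bond order is meant the Wiberg bond order in the IAO basis, by charge the IAO charge. Along the path the bonds change in one stage.

The bond to watch along the path is O8-C6, the one that breaks. At 28% of the stretch of the path in which the bonds change the electronic energy at B3LYP-D3(BJ)/def2-SVP in the gas phase is 21.0 kcal/mol above the minimum at the reactant end of the path, with O8-C6 at 1.83 Å (bond order 0.70).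

At which point of the stretch does O8-C6 reach half of its change? O8-C6 reaches half of its change at 52% of the stretch of the path in which the bonds change.

Where does the transition state lie? The transition state comes at 56% of that stretch.

Is that transition state early, central or late? Judged by how far the bond change has come at the transition state, 56% (under 40% early, over 60% late), the transition state is central; the per cent of the stretch says where it lies on the way, which is another measure.

How high is the barrier? The calculation gives a barrier of 26.4 kcal/mol in electronic energy above the minimum at the reactant end of the path at B3LYP-D3(BJ)/def2-SVP in the gas phase. Beside it stands a barrier of 30.1 kcal/mol in electronic energy above the minimum at the reactant end of the path at ωB97M-V/def2-TZVP//B3LYP-D3(BJ)/def2-SVP in the gas phase.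

Beyond the transition state, O8-C6 is again the bond to read. At 74% of the stretch of the path in which the bonds change the electronic energy at B3LYP-D3(BJ)/def2-SVP in the gas phase is 24.1 kcal/mol above the minimum at the reactant end of the path, with O8-C6 at 2.21 Å (bond order 0.24). The point at 74% of that stretch is not the path's end: its energy stands 45.0 kcal/mol above the minimum at the product end of the path. The calculation finds a reaction energy in electronic energy between the minima at the two ends of the path at B3LYP-D3(BJ)/def2-SVP in the gas phase that comes to -20.9 kcal/mol.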